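`C[SiH:1](C)[CH2:7]/[CH:4]=[CH:2]/c1ccc(Cl)cc1`

Si1-C2 has to be made and Si1-C7 has to be broken. That much is drawn, and nothing beyond it is taken on trust here. The step as drawn is `C[SiH:1](C)[CH2:7]/[CH:4]=[CH:2]/c1ccc(Cl)cc1>>C[SiH:1](C)[C@@H:2](c1ccc(Cl)cc1)[CH:4]=[CH2:7]`.

As drawn, from left to right, this step is a 1,3-silyl shift of an allylsilane.

Read the left side atom by atom. Si1 carries two methyl groups and one hydrogen, and its fourth bond goes to the methylene carbon C7. C7 is joined to C4, C4 is doubly bonded to C2, and C2 carries the para-chlorophenyl ring. Now the right side. Si1 sits on C2, which bears the ring, a hydrogen and C4, while C4 and C7 make up a terminal vinyl group. The carbon chain of C7, C4 and C2 is present on both sides, and the silicon has changed ends. C4-C2 drops to a single bond. C7-C4 rises to a double bond. The ring, with its chlorine para to C2, is untouched in the drawing, and so are the two methyl groups on Si1. The drawing shows the two ends of the step and says nothing on what lies between them.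

Two conventions come next. Barriers are counted from the minimum at the reactant end of the path; unless something else is named they are given in electronic energy, in the gas phase, at B3LYP-D3(BJ)/def2-SVP. By bond order is meant the Wiberg bond order in the IAO basis, by charge the IAO charge.

Where does Si1 stand relative to C7 and C2 at the start of the stretch? 1% into the stretch of the path in which the bonds change, the electronic energy at B3LYP-D3(BJ)/def2-SVP in the gas phase stands at 23.4 kcal/mol above the minimum at the reactant end of the path; Si1-C2 is 2.90 Å long (bond order 0.03), Si1-C7 is 1.95 Å long (0.77).

Do Si1-C2 and Si1-C7 change together, or one after the other? Along the path Si1-C2 lags behind Si1-C7. Si1-C7 is half changed at 34% of the stretch of the path in which the bonds change; Si1-C2 is half changed at 69% of that stretch.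

And what do Si1-C2 and Si1-C7 look like further up the climb? 49% into the stretch of the path in which the bonds change, the electronic energy at B3LYP-D3(BJ)/def2-SVP in the gas phase stands at 47.5 kcal/mol above the minimum at the reactant end of the path; Si1-C2 is 2.46 Å long (bond order 0.17), Si1-C7 is 2.40 Å long (0.24). The point at 49% of that stretch is not the path's end: its energy stands 41.8 kcal/mol above the minimum at the product end of the path. The step has a reaction energy in electronic energy between the minima at the two ends of the path at B3LYP-D3(BJ)/def2-SVP in the gas phase that comes to 5.7 kcal/mol.

Where does the transition state lie? The transition state lies at 55% of the stretch of the path in which the bonds change. Judged by how far the bond changes have come, the transition state is central. Which of Si1-C2 and Si1-C7 has gone further at that saddle point? At the transition state, Si1-C7 is further along than Si1-C2. The path runs in one stage.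

What does the climb to that transition state cost? The calculation gives a barrier of 47.9 kcal/mol in electronic energy above the minimum at the reactant end of the path at B3LYP-D3(BJ)/def2-SVP in the gas phase. Beside it stands a barrier of 47.7 kcal/mol in electronic energy above the minimum at the reactant end of the path at ωB97M-V/def2-TZVP//B3LYP-D3(BJ)/def2-SVP in the gas phase.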